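`FC(F)(F)[C:1]#[N+:9][O-:4].C[N:8]=[C:7]=O`

Look at a ring of five atoms, the one the reacting atoms form at the saddle point: C1, N9, O4, N8 and C7. The bonds change inside it. Where do these atoms come from? Read them off the reaction as drawn: `FC(F)(F)[C:1]#[N+:9][O-:4].C[N:8]=[C:7]=O>>C[n:8]1[o:4][n:9][c:1](C(F)(F)F)[c:7]1=O`. On the left you see C1, carrying the trifluoromethyl group, joined to N9, and N9 joined to O4. In the other molecule, N8 carries the methyl group and C7 carries an oxygen of its own. Which new bonds must you draw to reach the product? Two: C1-C7 forms and O4-N8 forms, while C7-N8 drops to a single bond and C1-N9 drops to a double bond.

As drawn, from left to right, this step is a 1,3-dipolar cycloaddition of a nitrile oxide to an isocyanate. This way round at the carbon-nitrogen double bond is one of several ways in which these two partners could add: at either double bond of the isocyanate group, and either way round at each; calculation alone does not settle which way such partners take in an experiment.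

Now to the levels. The saddle point and the minima on both sides were optimised at B3LYP-D3(BJ)/def2-SVP, and every other level here is a single point on those geometries. What does each of these levels do to the barrier? How high is the barrier at each one? And what reaction energy belongs to each? What follows is electronic energy at B3LYP-D3(BJ)/def2-SVP in the gas phase, with each barrier counted from the separated molecules, wherever nothing else is named.

Start with the dispersion term: at B3LYP-D3(BJ)/def2-SVP, in electronic energy, the D3(BJ) dispersion term lowers the barrier, counted from the separated molecules, by 5.0 kcal/mol. Now take another functional on the same basis set: going from B3LYP-D3(BJ)/def2-SVP to PBE0-D3(BJ)/def2-SVP//B3LYP-D3(BJ)/def2-SVP, in electronic energy in the gas phase, moves the barrier, counted from the separated molecules, by 0.1 kcal/mol: the two values count as about the same. Stay on that basis set for the next one: going from B3LYP-D3(BJ)/def2-SVP to ωB97X-D/def2-SVP//B3LYP-D3(BJ)/def2-SVP, in electronic energy in the gas phase, raises the barrier, counted from the separated molecules, by 5.0 kcal/mol. The final level brings a functional and a basis set of its own: going from B3LYP-D3(BJ)/def2-SVP to M06-2X/def2-TZVP//B3LYP-D3(BJ)/def2-SVP, in electronic energy in the gas phase, raises the barrier, counted from the separated molecules, by 11.3 kcal/mol.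

So what are the barriers themselves? Take them in the same order. For this saddle point you begin with a 32.7 kcal/mol barrier at B3LYP-D3(BJ)/def2-SVP in the gas phase, in electronic energy, above the separated molecules. Next you meet a 37.7 kcal/mol barrier at B3LYP/def2-SVP//B3LYP-D3(BJ)/def2-SVP in the gas phase, in electronic energy, above the separated molecules. Then comes a 32.8 kcal/mol barrier at PBE0-D3(BJ)/def2-SVP//B3LYP-D3(BJ)/def2-SVP in the gas phase, in electronic energy, above the separated molecules. After that you have a 37.7 kcal/mol barrier at ωB97X-D/def2-SVP//B3LYP-D3(BJ)/def2-SVP in the gas phase, in electronic energy, above the separated molecules. The series closes with a 44.0 kcal/mol barrier at M06-2X/def2-TZVP//B3LYP-D3(BJ)/def2-SVP in the gas phase, in electronic energy, above the separated molecules.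

What about the far end of the path, the product `Cn1onc(C(F)(F)F)c1=O`? Begin again at the geometry's own level, with a reaction energy of -12.6 kcal/mol at B3LYP-D3(BJ)/def2-SVP in the gas phase, in electronic energy, between the separate, relaxed molecules of the two sides. Next you meet a reaction energy of -7.6 kcal/mol at B3LYP/def2-SVP//B3LYP-D3(BJ)/def2-SVP in the gas phase, in electronic energy, between the separate, relaxed molecules of the two sides. Then comes a reaction energy of -18.4 kcal/mol at PBE0-D3(BJ)/def2-SVP//B3LYP-D3(BJ)/def2-SVP in the gas phase, in electronic energy, between the separate, relaxed molecules of the two sides. After that you have a reaction energy of -17.1 kcal/mol at ωB97X-D/def2-SVP//B3LYP-D3(BJ)/def2-SVP in the gas phase, in electronic energy, between the separate, relaxed molecules of the two sides. The series closes with a reaction energy of -13.2 kcal/mol at M06-2X/def2-TZVP//B3LYP-D3(BJ)/def2-SVP in the gas phase, in electronic energy, between the separate, relaxed molecules of the two sides.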